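`COC(=O)[CH:4]=[N+:7]=[N-:6].CCO[C:9]#[CH:5]`

Notes to self on one position: the group on C4. Four groups get tried there: methoxycarbonyl, acetyl, ethyl and methyl. The partner is the same in all four, and the reaction is the same cycloaddition.

The reaction, drawn for the methoxycarbonyl member with labels on the reacting atoms: `COC(=O)[CH:4]=[N+:7]=[N-:6].CCO[C:9]#[CH:5]>>CCO[C:9]1=[CH:5][N:6]=[N:7][C@H:4]1C(=O)OC`.

Start with the two molecules. The diazo compound `COC(=O)[CH:4]=[N+:7]=[N-:6]` holds the chain C4, N7, N6. C4 bears one hydrogen and the group, N7 carries the formal positive charge, N6 carries the formal negative charge, and C4-N7 and N7-N6 are both drawn double. The partner `CCO[C:9]#[CH:5]` is an alkyne. C9 carries the ethoxy group through its oxygen, C5 is the terminal carbon with its hydrogen, and C9-C5 is a triple bond.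

Two bonds form: C4-C9 and N6-C5. They tie the ends of the three-atom chain to the two alkyne carbons, so a five-membered ring closes, made of C4, N7, N6, C5 and C9. The drawn product is `CCO[C:9]1=[CH:5][N:6]=[N:7][C@H:4]1C(=O)OC`. In it C4-N7 drops to a single bond and C9-C5 drops to a double bond. The ethoxy group stays on C9, C5 keeps its hydrogen and now has N6 as a neighbour, and C4 is a ring carbon with one hydrogen and the group. At the transition state the reacting atoms form a ring of five atoms in all four members.

What differs, then? Only the group, and it sits directly on a reacting atom: C4 is one end of the new bond C4-C9. The atom of the group that is bonded to C4 stands three bonds away from N6, the atom that takes up the other new bond.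

As drawn, the four fall into two pairs. In `COC(=O)[CH:4]=[N+:7]=[N-:6]`, the methoxycarbonyl member, and `CC(=O)[CH:4]=[N+:7]=[N-:6]`, the acetyl member, a carbonyl carbon is bonded to C4. That carbonyl carbon carries a methoxy oxygen in the one and a methyl group in the other. In `CC[CH:4]=[N+:7]=[N-:6]`, the ethyl member, and `C[CH:4]=[N+:7]=[N-:6]`, the methyl member, a saturated carbon is bonded to C4 and there is no carbonyl group at all. The ethyl group has a methylene unit between C4 and its methyl end. In the two carbonyl members the transition state is s-cis: the non-reacting carbonyl group on C4 has its oxygen on the same side of its bond to C4 as the double bond C4-N7.

Open questions for these notes. How high is the climb for each member? Do the two pairs as drawn show up as pairs in the energies? Which other quantity moves along with the barrier: the reaction energy, a length at the transition state, something else? One quantity at a time.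

Convention for every energy below: unless the sentence names something else, read every energy as electronic energy at ωB97M-V/def2-TZVP on geometries from B3LYP-D3(BJ)/def2-SVP in the gas phase and every barrier as measured from the separated molecules.

The calculation sets the four out in rising order of the barrier in electronic energy above the separated molecules at ωB97M-V/def2-TZVP//B3LYP-D3(BJ)/def2-SVP in the gas phase: the ethyl member, 12.3 kcal/mol, and the methyl member, 12.5 kcal/mol, about the same; the acetyl member, 19.2 kcal/mol, and the methoxycarbonyl member, 19.3 kcal/mol, about the same. Across the series it has a range of 7.0 kcal/mol between the lowest and the highest value of the barrier in electronic energy above the separated molecules at ωB97M-V/def2-TZVP//B3LYP-D3(BJ)/def2-SVP in the gas phase in the series.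

Now the reaction energy, the first quantity to hold up beside those climbs. Computed, the four line up in rising order of the reaction energy in electronic energy between the separate, relaxed molecules of the two sides at ωB97M-V/def2-TZVP//B3LYP-D3(BJ)/def2-SVP in the gas phase: the ethyl member, -68.9 kcal/mol, and the methyl member, -68.4 kcal/mol, about the same; the methoxycarbonyl member, -56.6 kcal/mol, and the acetyl member, -56.1 kcal/mol, about the same.

Does the reaction energy go along with the barrier here?

Among the four members, in every pair that differs in both, the lower barrier in electronic energy above the separated molecules at ωB97M-V/def2-TZVP//B3LYP-D3(BJ)/def2-SVP in the gas phase goes with the lower reaction energy between the separate, relaxed molecules of the two sides.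

On to the geometry of the transition state.

Take the new bond between the two carbons, starting with the carbonyl pair. Their saddle points have a C4-C9 distance of 2.20 Å at the transition state of the methoxycarbonyl member and a C4-C9 distance of 2.21 Å at the transition state of the acetyl member. In the saturated pair the optimised structures have a C4-C9 distance of 2.20 Å at the transition state of the ethyl member and a C4-C9 distance of 2.20 Å at the transition state of the methyl member.

What about the other new bond, N6-C5, at the nitrogen end of the chain? Its values stand in rising order of the length of N6-C5 at the transition state: the acetyl member, 2.28 Å, and the methoxycarbonyl member, 2.30 Å, about the same; the ethyl member, 2.47 Å, and the methyl member, 2.47 Å, about the same.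

And the N6-C5 distance at the transition state, does it go along with the barrier?

Among the four members, in every pair that differs in both, the lower barrier in electronic energy above the separated molecules at ωB97M-V/def2-TZVP//B3LYP-D3(BJ)/def2-SVP in the gas phase goes with the longer N6-C5 distance at the transition state.

Bond orders come next, and the bond orders are of Wiberg's kind, in the IAO basis, at B3LYP-D3(BJ)/def2-SVP.

How far have the forming bonds come in each pair? For the carbonyl pair, the two forming bonds have made 27% of their change in bond order on average at the transition state of the methoxycarbonyl member, and the two forming bonds have made 28% of their change in bond order on average at the transition state of the acetyl member. For the saturated pair, the two forming bonds have made 24% of their change in bond order on average at the transition state of the ethyl member, and the two forming bonds have made 24% of their change in bond order on average at the transition state of the methyl member. On the position along the path, the transition state is early in all four members.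

One quantity remains: how evenly do the two forming bonds change in each member? The calculation has them in rising order of the synchronicity at the transition state: the ethyl member, 0.79, and the methyl member, 0.79, about the same; the methoxycarbonyl member, 0.88, and the acetyl member, 0.89, about the same.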